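Student: How far along its path does the saddle point of this step lie, and does the step go with its class?

Tutor: Let us stand at the reactant end of the path, where every bond is still as drawn, and read the structures from there. The whole reaction, with its reacting atoms labelled, is `[BH3-:4][NH3+:3].C[C:5](C)=[N:9]c1ccccc1Cl>>[BH2:4][NH2:3].C[CH:5](C)[NH:9]c1ccccc1Cl`. As drawn, from left to right, this step is a transfer of two hydrogens from an amine borane to an imine.

Start with the amine borane `[BH3-:4][NH3+:3]`. Boron B4 and nitrogen N3 are joined to each other by a single bond. B4 carries three hydrogens and a formal negative charge, and N3 carries three hydrogens and a formal positive charge. Hydrogens are the only groups on these two atoms, apart from each other. H4 is one of the three hydrogens on B4, and H3 is one of the three on N3.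

Now look at the imine `C[C:5](C)=[N:9]c1ccccc1Cl`. C5 and N9 share a double bond. C5 carries two methyl groups and no hydrogen. N9 carries a phenyl ring and no hydrogen, and that ring has a chlorine on the ring carbon next to the one bonded to N9.

Read across the arrow next. Two bonds break: H3-N3 and B4-H4. Two bonds form: H3-N9 and H4-C5. The hydrogen that starts on nitrogen N3 therefore ends on nitrogen N9, and the hydrogen that starts on boron ends on carbon C5. C5-N9 drops to a single bond.

The right side of the arrow holds two products. In `[BH2:4][NH2:3]`, B4 and N3 each keep two hydrogens, and the formal charges are gone. The other product is the amine `C[CH:5](C)[NH:9]c1ccccc1Cl`. There C5 carries its two methyl groups, the former H4 and N9, while N9 carries the chlorinated ring, the former H3 and C5.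

Those four forming and breaking bonds are the ones to watch along the path, since each of them differs between its two ends. Your question can now be put exactly: at the saddle point, how far have H3-N3, B4-H4, H3-N9 and H4-C5 come, and where does that stand among the other steps of the class?

Energies are electronic, at B3LYP-D3(BJ)/def2-SVP in the gas phase, counted from the complex of the two partners; how far a bond has come means the share made of its change in Wiberg bond order between the path's two ends. The step has a barrier of 21.2 kcal/mol and a reaction energy of -16.1 kcal/mol. At the saddle point H3-N9 measures 1.37 Å (bond order 0.38), H4-C5 measures 1.46 Å (bond order 0.38), H3-N3 measures 1.22 Å (bond order 0.52) and B4-H4 measures 1.37 Å (bond order 0.55). There the four forming and breaking bonds have come 39% of their way on the mean; in its class, 36 steps computed alike, the median is 38% and eight of ten lie between 36% and 41%: this step lies inside that span. Cut in two at their median reaction energy, -19.1 kcal/mol, these steps stand so: the more downhill half has its saddle points at a median of 38%, the other half at 38%: within a point of each other: in this class the two halves do not part; this step is of the less downhill half. Beside two other classes computed alike, from the most downhill on, each with its median reaction energy and the median of how far the bonds have come at its saddle points: a loss of carbon dioxide from a dioxazolone to an isocyanate (the Lossen type), 65 steps: -46.0 kcal/mol, 45%; this step's class, 36 steps: -19.1 kcal/mol, 38%; a Cope rearrangement, 509 steps: -2.0 kcal/mol, 49%. Eight of ten or more of the steps of this step's class keep within 3 points of its median; allow for as much on a next step of the class.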